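`C[N-:5][N+:9]#[C:3]C(F)(F)F.CO[CH:8]=[CH2:7]`

Bonds to make: one at C3 and one at N5. Bonds to change: C7-C8 drops to a single bond, and C3-N9, drawn triple, ends up drawn double. I write the two molecules down: `C[N-:5][N+:9]#[C:3]C(F)(F)F` and `[CH2:7]=[CH:8]OC`. Let me read them. C3 carries the trifluoromethyl group. N5 carries a methyl group and the formal negative charge. N9 stands between them with the formal positive charge. That gives a chain of three atoms, with C3 and N5 as its ends. In the other molecule, C8 carries the methoxy group and C7 is the methylene end. Two carbons, two ends.

There are exactly two ways to pair them. One pairing is the substituted carbon at nitrogen path. There C3-C7 forms and N5-C8 forms. C8 ends up bonded to N5, and the product is `CO[C@H:8]1[CH2:7][C:3](C(F)(F)F)=[N:9][N:5]1C`. The other pairing is the substituted carbon at carbon path. There C3-C8 forms and N5-C7 forms. C8 ends up bonded to C3, and the product is `CO[C@H]1CN(C)N=C1C(F)(F)F`. Each product holds a ring of five atoms.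

I need a measure for the new bonds: by bond order is meant the Wiberg bond order in the IAO basis, at B3LYP-D3(BJ)/def2-SVP. Now I pose what is open. Which pairing has the smaller barrier? How far have the two new bonds come at each transition state? Do they move evenly on each path? Which product side has the more negative reaction energy?

I take the substituted carbon at nitrogen path now. At its transition state the reacting atoms form a ring of five atoms. C3-C7 has made 25% of its change in bond order at the transition state of the substituted carbon at nitrogen path. At the other end, N5-C8 has made 10% of its change in bond order. On average the two forming bonds stand at 18% of their change in bond order.

Then the substituted carbon at carbon path. Its transition state has a ring of five atoms as well. Here the new bond at C3 goes to C8. C3-C8 has made 28% of its change in bond order at the transition state of the substituted carbon at carbon path. At the other end, N5-C7 has made 24% of its change in bond order. On average the two forming bonds stand at 26% of their change in bond order.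

Both saddle points stand. Now their heights. Unless something else is named, an energy here is an electronic energy at ωB97M-V/def2-TZVP on geometries from B3LYP-D3(BJ)/def2-SVP in the gas phase, and a barrier is counted from the separated molecules. Set side by side in the calculation, from the substituted carbon at nitrogen path to the substituted carbon at carbon path the barrier in electronic energy above the separated molecules at ωB97M-V/def2-TZVP//B3LYP-D3(BJ)/def2-SVP in the gas phase goes up by 4.9 kcal/mol, from 5.6 kcal/mol to 10.5 kcal/mol. On that gap, the substituted carbon at nitrogen path is favoured over the substituted carbon at carbon path, of the paths computed.

Next, the transition states themselves. How far have the forming bonds come on each path? The mean share of their change in bond order that the two forming bonds have made at the transition state of the substituted carbon at carbon path, 26%, is larger than that at the transition state of the substituted carbon at nitrogen path, 18%. Where do those shares place each saddle point? The transition state is early in both paths. Do the two new bonds keep pace with each other? The synchronicity at the transition state of the substituted carbon at nitrogen path, 0.58, is smaller than that at the transition state of the substituted carbon at carbon path, 0.93. And within the substituted carbon at nitrogen path, which of its two new bonds has come less far? At the transition state of the substituted carbon at nitrogen path, N5-C8 is less advanced than C3-C7.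

One question stays open: the products. The reaction energy in electronic energy between the separate, relaxed molecules of the two sides at ωB97M-V/def2-TZVP//B3LYP-D3(BJ)/def2-SVP in the gas phase on the substituted carbon at carbon path, -68.6 kcal/mol, is higher than that on the substituted carbon at nitrogen path, -75.1 kcal/mol. I end with the barriers at the level of the geometries. The barrier in electronic energy above the separated molecules at B3LYP-D3(BJ)/def2-SVP in the gas phase on the substituted carbon at carbon path, 4.6 kcal/mol, is higher than that on the substituted carbon at nitrogen path, -0.1 kcal/mol.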